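`CC/[C:9]([CH2:1]C)=[O+:4]/[O-:7]`

Two ethyl groups sit on C9 of the carbonyl oxide `CC/[C:9]([CH2:1]C)=[O+:4]/[O-:7]`. C1 is the methylene carbon of one of them: it stands next to C9, bears H1 and one further hydrogen, and carries a methyl group. C9 is double-bonded to O4, which bears a positive charge, and O4 is bonded to O7, which bears a negative charge. On the other side of the arrow stands the hydroperoxide `CC/[C:9](=[CH:1]\C)[O:4][OH:7]`. As drawn, from left to right, this step is a 1,4-shift of a hydrogen from the syn alkyl group of a carbonyl oxide to its end oxygen. On the product side H1-O7 is a new bond and H1-C1 is gone: H1 passes from C1 to O7. C1-C9 rises to a double bond. C9-O4 drops to a single bond, and O4 and O7 carry no formal charge. In the product C1 and C9 are the two alkene carbons, and the hydroperoxide group stands on C9. Both levels are run on one set of geometries, from B3LYP-D3(BJ)/def2-SVP; the energies are electronic, in the gas phase; by reaction energy is meant the difference between the reactant and the product, each at its lowest located minimum. From M06-2X/def2-TZVP to ωB97M-V/def2-TZVP this step's reaction energy goes from -18.8 kcal/mol to -17.3 kcal/mol; that is a shift of +1.5 kcal/mol. Over 62 counted steps of this class, shifts run from +1.3 kcal/mol to +2.2 kcal/mol in eight cases of ten, with a median of +1.7 kcal/mol; among those counted, this step lies inside that span. Given a further step of the class, add 1.7 kcal/mol to the value at M06-2X/def2-TZVP, and the result estimates that step's reaction energy at ωB97M-V/def2-TZVP, give or take 0.5 kcal/mol, that span's farthest reach from its median; it is the shift's spread that the margin measures: how near either level comes to the true value is another matter. For this step the rule yields -18.8 kcal/mol plus 1.7 kcal/mol, that is -17.1 kcal/mol; the calculation at ωB97M-V/def2-TZVP has -17.3 kcal/mol; the two values lie 0.2 kcal/mol apart, inside the margin.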